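At the reactant end of the path, before any bond has started to change, the step stands as drawn: `COC[CH:6]=[CH2:4].Fc1c(F)c(F)c([C:5](=[O:1])[O:8][OH:7])c(F)c1F>>COC[C@H:6]1[CH2:4][O:7]1.Fc1c(F)c(F)c([C:5]([OH:1])=[O:8])c(F)c1F`. As drawn, from left to right, this step is an epoxidation of an alkene by a peracid (the Prilezhaev reaction). The alkene is allyl methyl ether, `COC[CH:6]=[CH2:4]`. Its double bond joins C4 and C6, and the two ends of that bond carry different groups. C4 is a terminal methylene carbon with two hydrogens. C6 bears one hydrogen and a methoxymethyl group, so the ether oxygen stands two bonds away from C6. The peracid, `Fc1c(F)c(F)c([C:5](=[O:1])[O:8][OH:7])c(F)c1F`, holds the chain C5, O8, O7, H7, and O1 is doubly bonded to C5. O7 is bonded to O8 and H7 alone, and O8 links it to the rest of the peracid. C5 bears a pentafluorophenyl group, a six-membered ring of carbons with a fluorine on each of the five ring carbons that are not bonded to C5. Two of those fluorines stand on the ring carbons flanking the one attached to C5.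

The drawn structures say what has to change. O7 passes from the peracid to the alkene: O7-O8 breaks, C4-O7 forms and C6-O7 forms, and C4-C6 drops to a single bond. The hydrogen passes within the peracid: O7-H7 breaks and H7-O1 forms. At the carboxyl carbon, C5-O1 drops to a single bond and O8-C5 rises to a double bond. The list therefore holds three bonds that form, two that break and three that change their order, all in the same step. One product is the epoxide `COC[C@H:6]1[CH2:4][O:7]1`, whose three-membered ring consists of C4, C6 and O7. The methoxymethyl group remains on C6, which is now a stereocentre and is drawn with one configuration, and C4 is a ring methylene carbon. The other product is pentafluorobenzoic acid, `[O:8]=[C:5]([OH:1])c1c(F)c(F)c(F)c(F)c1F`. In it, O1 is the hydroxyl oxygen carrying the former H7, and O8 is the carbonyl oxygen, so the two oxygens on C5 have exchanged their roles. The pentafluorophenyl group remains on C5.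

A bond's progress is the share made of its change in Wiberg bond order from end to end of the path; the energies, electronic, in the gas phase, at B3LYP-D3(BJ)/def2-SVP, count from the complex of the two partners. This step's barrier is 15.5 kcal/mol and its reaction energy -60.4 kcal/mol. The saddle point has C4-O7 at 2.06 Å (bond order 0.32), C6-O7 at 2.14 Å (bond order 0.26), H7-O1 at 1.70 Å (bond order 0.12), O7-H7 at 1.00 Å (bond order 0.73) and O7-O8 at 1.82 Å (bond order 0.53). 25%: so far, on the mean, the several forming and breaking bonds have come at the saddle point; over 120 steps of the class, computed alike, the median is 28%, and the middle eight tenths run from 23% to 32%: this step lies inside that span. Of these steps the half with a reaction energy of -52.6 kcal/mol or under has its saddle points at a median of 27%, the other half at 29%: in this class the bonds have come less far at the saddle points of the more downhill steps; this step is of the more downhill half. Its class beside two others computed alike, in the order of their median reaction energies; each gives that median and the median of how far the bonds have come at the saddle points: this step's own class, 120 steps: -52.6 kcal/mol, 28%; 2,117 steps of the kind a Claisen-type [3,3]-sigmatropic rearrangement of an allyl vinyl or allyl aryl ether, sulfide or amine: -16.3 kcal/mol, 44%; 284 steps of the kind a four-electron ring opening of a 1-azetine: -6.2 kcal/mol, 46%. Within 5 points of the median of this step's class: there lie eight of ten or more of its steps, and so much a next step of the class has to allow for; less far the more downhill that next step is.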